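`COc1ccc([C@H:1]([CH:8]=[CH2:6])[S:7][C:4]#[N:3])cc1>>COc1ccc(/[CH:1]=[CH:8]\[CH2:6][N:3]=[C:4]=[S:7])cc1`

`C1CCC([C@@H:1]([CH:8]=[CH2:6])[S:7][C:4]#[N:3])C1>>C1CCC(/[CH:1]=[CH:8]\[CH2:6][N:3]=[C:4]=[S:7])C1`

Each of the two reactions drawn here, read from left to right, is a [3,3]-sigmatropic rearrangement of an allylic cyanate or thiocyanate to an isocyanate or isothiocyanate.

Both reactions share one allyl thiocyanate skeleton. C1 carries a hydrogen and is bonded to S7 of the thiocyanate group and to C8 of a vinyl group, whose terminal methylene carbon is C6. In the thiocyanate group, S7 is bonded to C4, and C4 is joined to N3 by a triple bond. The reacting atoms C6, C8, C1, S7, C4 and N3 form one open chain in each reactant. In the same step, N3-C6 forms and S7-C1 breaks. C8-C6 drops to a single bond, C1-C8 rises to a double bond, C4-S7 rises to a double bond, and N3-C4 drops from a triple to a double bond. The one group that is changed sits on C1, an atom that loses a bond. In the 4-methoxyphenyl member it is a benzene ring with a methoxy group at the position opposite C1; in the cyclopentyl member it is a saturated ring of five carbons. Each product is an allyl isothiocyanate: N3 is bonded to C6, and the group on C1 and C6 stand cis across the double bond as drawn.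

Every barrier below is an electronic energy at B3LYP-D3(BJ)/def2-SVP; the energies in both media rest on the geometries optimised in the gas phase; gaps of 1.0 kcal/mol or less are left uncalled; for either member a barrier is the height above the reactant at its lowest located minimum.

In the gas phase the barrier is 15.2 kcal/mol for the 4-methoxyphenyl member and 17.5 kcal/mol for the cyclopentyl member; the gap is 2.3 kcal/mol, and the lower barrier is the 4-methoxyphenyl member's.

The 4-methoxyphenyl member's barrier stands at 14.1 kcal/mol and the cyclopentyl member's at 17.3 kcal/mol in a conductor-like polarizable continuum model of toluene; the 4-methoxyphenyl member's is the lower by 3.2 kcal/mol.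

Between the gas phase and the conductor-like model of toluene the two barriers move by -1.1 kcal/mol (the 4-methoxyphenyl member) and -0.2 kcal/mol (the cyclopentyl member); the gap between the two, counted as the cyclopentyl member's barrier less the 4-methoxyphenyl member's, changes from +2.3 kcal/mol to +3.2 kcal/mol, by 0.9 kcal/mol.

For the 212 pairs counted in this class, which 155 reactions make up, 0.6 kcal/mol is the median size of a barrier's move and 0.4 kcal/mol that of a gap's; eight of ten gaps move by 1.0 kcal/mol or less; taken over the 144 pairs whose gap is called in the gas phase: the same order in the conductor-like model of toluene in 140, the other order in none, too close to call in 4; this pair is one of those counted.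

Should a further pair of this class come up, the gap in the conductor-like model of toluene is usually found within 1.0 kcal/mol of the gap in the gas phase; a barrier by itself moves by 0.6 kcal/mol in the median, more than a gap (0.4 kcal/mol) but less than twice as far; the 1.0 kcal/mol comes from the spread of the gaps' moves and says nothing of the error of the continuum model.

This pair's own move of the gap, 0.9 kcal/mol, lies within the 1.0 kcal/mol that covers eight cases of ten; the 4-methoxyphenyl member has the lower barrier in the gas phase and in the conductor-like model of toluene alike: the order holds.

How often such an estimate holds was counted on some computed cases of the class; for further cases it may hold less often.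

Outside that comparison, on the same geometries, the more reliable ωB97M-V/def2-TZVP gives gas-phase barriers of 26.0 kcal/mol for the 4-methoxyphenyl member and 26.6 kcal/mol for the cyclopentyl member. By those values the two barriers are too close to rank.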